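Which bonds does the step `FC(F)(F)[C:4]#[N+:1][S-:7].C/[CH:8]=[N:2]/c1ccc(Cl)cc1>>C[C@H:8]1[S:7][N:1]=[C:4](C(F)(F)F)[N:2]1c1ccc(Cl)cc1` make and lose, and where does this step stand in its class?

In `FC(F)(F)[C:4]#[N+:1][S-:7]`, C4 carries a trifluoromethyl group and is joined by a triple bond to N1, which is joined in turn to S7; N1 bears the formal positive charge and S7 the formal negative one. In `C/[CH:8]=[N:2]/c1ccc(Cl)cc1`, C8 carries a methyl group and a hydrogen and is joined by a double bond to N2, and N2 carries a para-chlorophenyl group.

As drawn, from left to right, this step is a 1,3-dipolar cycloaddition of a nitrile sulfide to an imine.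

The reacting ends of the nitrile sulfide are C4 and S7, and those of the imine are N2 and C8. One molecule stands on the product side, `C[C@H:8]1[S:7][N:1]=[C:4](C(F)(F)F)[N:2]1c1ccc(Cl)cc1`, and it contains every atom of both reactants. Its new bonds are C4-N2 and S7-C8, and each joins an atom of the nitrile sulfide to an atom of the imine. These two bonds close a five-membered ring that runs S7, N1, C4, N2, C8 and back to S7. No pair of atoms bonded on the reactant side stands apart on the product side. The N2-C8 bond drops to a single bond. C4-N1, drawn triple in the reactant, is drawn double in the product. The formal charges on N1 and S7 are gone. In the product, N2 is bonded to three carbons: C4, C8 and a carbon of the para-chlorophenyl ring. C8 is bonded to S7, N2, the methyl group and a hydrogen, and it is drawn as a stereocentre with one configuration.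

The geometries come from B3LYP-D3(BJ)/def2-SVP and stay the same at both levels; reaction energies are differences between the separate, relaxed molecules of the two sides; all energies are electronic energies in the gas phase. For this step the calculation gives a reaction energy of -47.1 kcal/mol at B3LYP-D3(BJ)/def2-SVP and of -53.9 kcal/mol at ωB97M-V/def2-TZVP; that is a shift of -6.8 kcal/mol. Among the 69 steps counted for this class, shifts run from -6.8 kcal/mol to -4.4 kcal/mol in eight cases of ten, with a median of -5.4 kcal/mol; among those counted, this step lies at the lower end of that span. With a further step of this class in hand, the reaction energy at ωB97M-V/def2-TZVP is estimated as the one at B3LYP-D3(BJ)/def2-SVP less 5.4 kcal/mol, with a margin of 1.4 kcal/mol (how far that span reaches from its median); it is the shift's spread that the margin measures: how near either level comes to the true value is another matter. On this step: -47.1 kcal/mol less 5.4 kcal/mol gives -52.5 kcal/mol, against -53.9 kcal/mol at ωB97M-V/def2-TZVP; the two values lie 1.4 kcal/mol apart, inside the margin.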